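I begin with what the forecaster had. It saw the structures and the bonds that change. It also knew the level and the medium. It saw no number of the calculation, neither an energy nor a length.

The structures come next: `O1C(=C([C@@H](c2ccc(cc2)Cl)[C@H]2[C@]1(CC[N:9](CCC)C2)OC)C#N)N.O=C([CH2:7][Cl:8])NC>>CCC[N@+:9]1([CH2:7]C(=O)NC)CC[C@@]2(OC)OC(N)=C(C#N)[C@@H](c3ccc(Cl)cc3)[C@@H]2C1.[Cl-:8]`

What happens here is a halide displacement at carbon by a tertiary amine.

I read the drawing. N9 is a ring nitrogen of the substrate, and it bears a propyl group. C7 is the methylene carbon of the chloroacetamide, and it sits between Cl8 and the amide carbonyl. Two bonds change: N9-C7 forms and C7-Cl8 breaks. In the products N9 carries a positive formal charge, and Cl8 is a chloride ion.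

Now the forecaster's case. The forecaster reasoned that two neutral partners separate charge in this step, and that nothing around them would ease the developing ions. It expected a late transition state, with the chloride far out before the new bond was complete. The forecaster thought the amide carbonyl should make C7 more electrophilic. It reasoned that the amide hydrogen could lean towards the departing chloride. A trialkylamine nitrogen should also be a much better nucleophile than a small amine. Some cost was expected at the approach, from the ring carbons and the propyl group around N9. Some binding between the partners should also be lost at the transition state. The forecaster judged these effects against each other to reach one figure for the barrier. It expected C7-Cl8 to be clearly stretched, to suit a late, charge-separated transition state. It reasoned that N9-C7 should stay longer than its final value because the nitrogen could not approach as closely as a small amine would.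

I turn to the calculation.

OrbMol v2 (a neural network potential) gave the coordinates and energies.

The measure is gas-phase electronic energy, from the partners' complex, if nothing else is said.

How high is the climb? This step has a barrier that comes to 28.5 kcal/mol. The barrier comes from a single initial conformer.

The blind forecast of 23.0 kcal/mol for the barrier lies 5.5 kcal/mol under the calculated value.

Next, the look of the saddle point. GFN2-xTB supplied both the charges and the Wiberg bond orders. I note an N9-C7 bond order of 0.36 in the transition state and a C7-Cl8 bond order of 0.50. The same picture has an angle N9-C7-Cl8 of 168° at the transition state.

Now the bond that forms. The product side has N9-C7 of length 1.51 Å at the path's product end. The saddle point has N9-C7 at 2.03 Å at the saddle. The guess of 2.00 Å for N9-C7 is 0.03 Å shorter than the calculated value.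

I commit to the bond that breaks. The reactant side has C7-Cl8 at 1.79 Å at the reactant end. The saddle point has C7-Cl8 of length 2.32 Å at the transition state. The forecast of 2.40 Å for C7-Cl8 is 0.08 Å longer than the calculated value. The potential imitates ωB97M-V/def2-TZVPD.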